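`CCC[C:7]1=[CH:3][C@H:1](C)[N:5]=[N:9][CH2:6]1`

On the board we have a methyl group on C1, a propyl chain on C7 and a methylene at C6, all on or next to the atoms that react: `CCC[C:7]1=[CH:3][C@H:1](C)[N:5]=[N:9][CH2:6]1>>CCC[C:7](/[CH:3]=[CH:1]/C)=[CH2:6].[N:5]#[N:9]`. The ring of the reactant has six atoms. C1 is joined to N5, and C6 is joined to N9.

As drawn, from left to right, this step is a retro-Diels-Alder loss of dinitrogen from a 3,6-dihydropyridazine to a diene.

Reading the drawing, we see C1-N5 and C6-N9 break. C1-C3 rises to a double bond, C7-C6 rises to a double bond, and C3-C7 drops to a single bond. N9-N5 rises to a triple bond.

The forecaster pictured these changes as one cyclic event. The forecaster reasoned that the cost of the two broken carbon-nitrogen bonds should be offset by the new nitrogen-nitrogen triple bond and the diene conjugation. The forecaster concluded that the barrier should be moderate. The forecaster reasoned that the triple bond should outweigh the two carbon-nitrogen single bonds and the azo double bond lost. It expected a strongly negative reaction energy.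

Now we need energies on the board. Energies are given in electronic energy at ωB97M-V/def2-TZVP//B3LYP-D3(BJ)/def2-SVP in the gas phase, unless something else is named, and a barrier is counted from the reactant at its lowest located minimum.

The calculation gives a barrier of 13.5 kcal/mol in electronic energy above the reactant at its lowest located minimum at ωB97M-V/def2-TZVP//B3LYP-D3(BJ)/def2-SVP in the gas phase. Taking the height of the saddle point, the blind forecast of 31.0 kcal/mol for the barrier in electronic energy above the reactant at its lowest located minimum at ωB97M-V/def2-TZVP//B3LYP-D3(BJ)/def2-SVP in the gas phase was 17.5 kcal/mol too high. For the step as a whole we write a reaction energy of -35.2 kcal/mol in electronic energy between the separate, relaxed molecules of the two sides at ωB97M-V/def2-TZVP//B3LYP-D3(BJ)/def2-SVP in the gas phase. The blind forecast of -48.0 kcal/mol for the reaction energy in electronic energy between the separate, relaxed molecules of the two sides at ωB97M-V/def2-TZVP//B3LYP-D3(BJ)/def2-SVP in the gas phase was 12.8 kcal/mol too low.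

Back to the barrier, and to what we mean by it. Zero-point energy is the vibrational energy that a molecule keeps even at absolute zero, a term that bare electronic energy leaves out. With that term in place we reach a barrier of 11.9 kcal/mol in electronic energy with zero-point energy above the reactant at its lowest located minimum at ωB97M-V/def2-TZVP//B3LYP-D3(BJ)/def2-SVP in the gas phase. Next on the board stands a barrier of 12.1 kcal/mol in enthalpy above the reactant at its lowest located minimum at ωB97M-V/def2-TZVP//B3LYP-D3(BJ)/def2-SVP in the gas phase. Then we write a barrier of 12.0 kcal/mol in free energy (harmonic, 1 atm) above the reactant at its lowest located minimum at ωB97M-V/def2-TZVP//B3LYP-D3(BJ)/def2-SVP in the gas phase. Treating the low modes separately, we arrive at a barrier of 11.9 kcal/mol in free energy (low modes after Grimme, 1 atm) above the reactant at its lowest located minimum at ωB97M-V/def2-TZVP//B3LYP-D3(BJ)/def2-SVP in the gas phase. The standard state is our last change of this kind, and it brings a barrier of 12.0 kcal/mol in free energy (harmonic, 1 M) above the reactant at its lowest located minimum at ωB97M-V/def2-TZVP//B3LYP-D3(BJ)/def2-SVP in the gas phase. Its partner is a barrier of 11.9 kcal/mol in free energy (low modes after Grimme, 1 M) above the reactant at its lowest located minimum at ωB97M-V/def2-TZVP//B3LYP-D3(BJ)/def2-SVP in the gas phase.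

We can walk the same ladder at the level of the geometry, where going from electronic energy to electronic energy with zero-point energy at B3LYP-D3(BJ)/def2-SVP in the gas phase lowers the barrier, counted from the reactant at its lowest located minimum, by 1.6 kcal/mol. Likewise, going from electronic energy to free energy (low modes after Grimme, 1 atm) at B3LYP-D3(BJ)/def2-SVP in the gas phase lowers the barrier, counted from the reactant at its lowest located minimum, by 1.7 kcal/mol.

Now we keep the geometries and change the method: with the saddle point and the minima on both sides kept as optimised at B3LYP-D3(BJ)/def2-SVP, the barrier in electronic energy above the reactant at its lowest located minimum in the gas phase comes to 9.7 kcal/mol at B3LYP-D3(BJ)/def2-SVP, 12.6 kcal/mol at M06-2X/6-31G(d), 12.4 kcal/mol at M06-2X/def2-TZVP, 15.4 kcal/mol at ωB97X-D/def2-SVP and 13.5 kcal/mol at ωB97M-V/def2-TZVP. Setting each method against the one that made the geometry, we note that going from B3LYP-D3(BJ)/def2-SVP to M06-2X/6-31G(d)//B3LYP-D3(BJ)/def2-SVP, in electronic energy in the gas phase, raises the barrier, counted from the reactant at its lowest located minimum, by 3.0 kcal/mol. Staying with that functional, going from B3LYP-D3(BJ)/def2-SVP to M06-2X/def2-TZVP//B3LYP-D3(BJ)/def2-SVP, in electronic energy in the gas phase, raises the barrier, counted from the reactant at its lowest located minimum, by 2.7 kcal/mol. The remaining comparison on our list is this one: going from B3LYP-D3(BJ)/def2-SVP to ωB97X-D/def2-SVP//B3LYP-D3(BJ)/def2-SVP, in electronic energy in the gas phase, raises the barrier, counted from the reactant at its lowest located minimum, by 5.7 kcal/mol.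

Last come the continuum solvents. Going from the gas phase to a conductor-like polarizable continuum model of toluene at B3LYP-D3(BJ)/def2-SVP, in electronic energy, raises the barrier, counted from the reactant at its lowest located minimum, by 1.1 kcal/mol, and going from the gas phase to the SMD (solvation model based on density) continuum model of toluene at B3LYP-D3(BJ)/def2-SVP, in electronic energy, raises the barrier, counted from the reactant at its lowest located minimum, by 1.2 kcal/mol. Going from the gas phase to a conductor-like polarizable continuum model of acetonitrile at B3LYP-D3(BJ)/def2-SVP, in electronic energy, raises the barrier, counted from the reactant at its lowest located minimum, by 2.1 kcal/mol, and going from the gas phase to the SMD (solvation model based on density) continuum model of acetonitrile at B3LYP-D3(BJ)/def2-SVP, in electronic energy, raises the barrier, counted from the reactant at its lowest located minimum, by 2.4 kcal/mol.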